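At the top of the climb, how much of the new sulfur-sulfur bond exists, and how much of the old one is left?

Start from the drawing: `C1CC1[S-:6].C[S:9][S:4]c1ccc(Br)cc1>>Brc1ccc([S:4][S:6]C2CC2)cc1.C[S-:9]`.

The step drawn here, read from left to right, is a thiol-disulfide exchange, in which a thiolate attacks one sulfur of a disulfide and the other sulfur leaves as a thiolate. This calculation treats one thiolate anion and one disulfide in a continuum model of the solvent, with no explicit solvent molecule and with no thiol or added base.

Names for these notes: partner A is `[S-:6]C1CC1`, which bears S6, and partner B is `C[S:9][S:4]c1ccc(Br)cc1`, which bears S4 and S9. S6 carries the formal negative charge and stands on a carbon ring. The carbon ring in partner A has three members. The benzene ring in partner B has six members and carries a bromine. S4 stands on that benzene ring, S9 on a methyl group, and the two sulfurs are bonded to each other.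

Comparing the two sides of the arrow, two bonds change: one forms and one breaks. S6-S4 forms and S4-S9 breaks. S9 leaves with its methyl group and takes the negative charge. Every other bond on the drawing stays as it is. So the open questions all concern S4, the sulfur in the middle. How long are its two contacts at the saddle point? Has one bond come further than the other? And where on the path does that point lie?

Lengths come first. The optimised saddle point has S6-S4 at 2.49 Å and S4-S9 at 2.53 Å at the transition state. For scale, the ends of the path have an S4-S9 distance of 2.15 Å at the reactant end of the path and an S6-S4 distance of 2.16 Å at the product end of the path.

Lengths alone give no direct measure of progress, so bond orders come next. Bond orders are Wiberg bond orders in the IAO basis and charges are IAO charges, at B3LYP-D3(BJ)/ma-def2-SVP (with p functions on hydrogen). The saddle point carries an S6-S4 bond order of 0.49 at the transition state and an S4-S9 bond order of 0.45. How far is that along each bond's own change? S6-S4 has covered 51% of the way to its product bond order, and S4-S9 has covered 55% of the way to its product bond order. Which bond is further on, then? At the transition state, S4-S9 and S6-S4 are about equally far along. And the position on the path? The transition state is central, and on average the two forming and breaking bonds stand at 53% of their change in bond order at the transition state.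

On the drawing, the formal negative charge goes from S6 to S9. Which partner gives electrons on the way there? Energies enter the notes here. Unless the sentence names something else, read every energy as electronic energy at ωB97M-V/def2-TZVP on geometries from B3LYP-D3(BJ)/ma-def2-SVP (with p functions on hydrogen) in a conductor-like polarizable continuum model of water and every barrier as measured from the complex of the two partners; the geometries were optimised in that medium too. For the frontier orbitals, the gap from the HOMO of partner A to the LUMO of partner B at B3LYP-D3(BJ)/ma-def2-SVP (with p functions on hydrogen), 3.1 eV, is smaller than the gap from the HOMO of partner B to the LUMO of partner A at B3LYP-D3(BJ)/ma-def2-SVP (with p functions on hydrogen), 7.2 eV. As for the charge itself, partner A has given up 0.56 e of charge at the transition state, and partner B has taken up 0.56 e of charge at the transition state.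

How high is the saddle point? The climb comes out as a barrier of 8.9 kcal/mol at ωB97M-V/def2-TZVP//B3LYP-D3(BJ)/ma-def2-SVP (with p functions on hydrogen) in a conductor-like polarizable continuum model of water, in electronic energy, above the complex of the two partners.

And where does the step end? The calculation closes it with a 1.2 kcal/mol reaction energy at ωB97M-V/def2-TZVP//B3LYP-D3(BJ)/ma-def2-SVP (with p functions on hydrogen) in a conductor-like polarizable continuum model of water, in electronic energy, between the minima at the two ends of the path.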